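`CS[C:3]1=[C:5](C)[C@:4]2(F)[C:7](=O)[O:1][C@H:9]1[CH:10]=[CH:2]2>>O=[C:7]=[O:1].CS[c:3]1[cH:9][cH:10][cH:2][c:4](F)[c:5]1C`

`CS[C:3]1=[C:5](C)[C@@:4]2(C(F)(F)F)[C:7](=O)[O:1][C@@H:9]1[CH:10]=[CH:2]2>>O=[C:7]=[O:1].CS[c:3]1[cH:9][cH:10][cH:2][c:4](C(F)(F)F)[c:5]1C`

Read from left to right, both reactions drawn here are of one class: each is a retro-Diels-Alder loss of carbon dioxide from the bicyclic adduct of a 2-pyrone and an alkyne.

Same in both: the skeleton. A six-membered carbon ring runs through C2, C3, C4, C5, C9 and C10, and its two bridgeheads, C4 and C9, are spanned by a two-atom bridge of C7 and O1. C7 is the carbonyl carbon, bonded to C4 and to O1, and O1 is bonded to C9. The carbon ring holds two double bonds, one between C3 and C5, the other between C2 and C10. C3 carries a methylthio group and C5 a methyl group. The bond changes are the same too: two bonds break, C4-C7 and C9-O1, and no bond forms. The bridge leaves as carbon dioxide, made of C7, O1 and the carbonyl oxygen. The six ring carbons stay joined and end as a benzene ring, the second product, with the methylthio group still on C3 and the methyl group still on C5.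

One group differs, the one on C4. The fluoro member has a fluorine atom bonded directly to C4. The trifluoromethyl member has a trifluoromethyl group, bonded to C4 through its carbon. Either way, the group stands on a reacting atom: C4 is the bridgehead where C4-C7 breaks. It stays on C4 in the benzene product.

Both levels use one set of geometries, optimised at B3LYP-D3(BJ)/def2-SVP; electronic energy and the gas phase apply to every barrier here; a gap is called only where it is larger than 1.0 kcal/mol; the two barriers have the same kind of zero: the reactant at its lowest located minimum.

The fluoro member comes to a barrier of 14.7 kcal/mol at B3LYP-D3(BJ)/def2-SVP, the trifluoromethyl member to one of 16.3 kcal/mol, a gap of 1.6 kcal/mol with the fluoro member as the lower.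

For the fluoro member the barrier at ωB97M-V/def2-TZVP is 19.5 kcal/mol, for the trifluoromethyl member it is 21.0 kcal/mol; the gap is 1.5 kcal/mol, and the lower barrier is the fluoro member's.

Between B3LYP-D3(BJ)/def2-SVP and ωB97M-V/def2-TZVP the two barriers move by +4.8 kcal/mol (the fluoro member) and +4.7 kcal/mol (the trifluoromethyl member); taken as the trifluoromethyl member's barrier less the fluoro member's, the gap is +1.6 kcal/mol at B3LYP-D3(BJ)/def2-SVP and +1.5 kcal/mol at ωB97M-V/def2-TZVP, a move of 0.1 kcal/mol.

Taking the counted pairs of the class together, 329 pairs of 247 reactions, the sizes of the moves have these medians: 4.9 kcal/mol for a barrier, 0.2 kcal/mol for a gap; for eight of ten gaps the move is 0.4 kcal/mol or less; taken over the 129 pairs whose gap is called at B3LYP-D3(BJ)/def2-SVP: the same order at ωB97M-V/def2-TZVP in 118, the other order in none, too close to call in 11; the class's count takes in this pair too.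

If a further pair of this class is in question, the estimate of the gap at ωB97M-V/def2-TZVP is the gap at B3LYP-D3(BJ)/def2-SVP, to within 0.4 kcal/mol in eight cases of ten; a single barrier is another matter: its median move, 4.9 kcal/mol, is at least twice the gap's, 0.2 kcal/mol; what is counted is what the change of level does to a pair's gap, not the error of either level.

This pair's gap moves by 0.1 kcal/mol, within the allowance of 0.4 kcal/mol; the fluoro member has the lower barrier at B3LYP-D3(BJ)/def2-SVP and at ωB97M-V/def2-TZVP alike: the order holds.

How often such an estimate holds was counted on some computed cases of the class; for further cases it may hold less often.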